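`CC(C)(C)C[C:3]1([Br:4])[N:5]=[N:8]1>>CC(C)(C)C[C:3][Br:4].[N:5]#[N:8]`

`COC(=O)C[C:3]1([Br:4])[N:5]=[N:8]1>>COC(=O)C[C:3][Br:4].[N:5]#[N:8]`

One class holds both reactions shown: taken from left to right as drawn, either one is a loss of dinitrogen from a diazirine to a carbene.

Same core on the left in both: a three-membered ring of C3, N5 and N8, with N5-N8 drawn double, Br4 on C3, and a methylene carbon as C3's remaining neighbour. On the right, each reaction has two separate species: the carbene, where C3 carries Br4 and the methylene carbon, and the N5-N8 molecule. Bonds gone, same for both: C3-N5 and C3-N8, which opens the ring. The N5-N8 link is a double bond on the left and a triple bond on the right. The one swap: the tert-butyl member has a tert-butyl group on the methylene carbon, and the methoxycarbonyl member has a methoxycarbonyl group there. Note for later: on both sides of each reaction, that group is bonded to the methylene carbon, and the methylene carbon is bonded to C3.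

Both reaction energies are defined alike: the difference between the separate, relaxed molecules of the two sides, with the left-hand side subtracted; lower means more negative or less positive, and a lower member is named only where the two differ by more than 1.0 kcal/mol; the reaction energies compared are electronic ones, from the single level B3LYP-D3(BJ)/def2-SVP; reactants and products keep their gas-phase structures, and the solvent model is applied to these in a single-point calculation.

Taken in the gas phase, the reaction energy is 13.5 kcal/mol in the tert-butyl member's case and 15.3 kcal/mol in the methoxycarbonyl member's; the two differ by 1.8 kcal/mol, with the tert-butyl member the lower.

For the reaction energy in a conductor-like polarizable continuum model of acetonitrile the calculation returns 11.9 kcal/mol for the tert-butyl member and 14.1 kcal/mol for the methoxycarbonyl member: the tert-butyl member is lower in reaction energy by 2.2 kcal/mol.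

The methoxycarbonyl member's reaction energy less the tert-butyl member's equals the energy of an exchange on paper, in which the methoxycarbonyl member's reaction runs forwards and the tert-butyl member's backwards.

Putting the conductor-like model of acetonitrile in place of the gas phase shifts the tert-butyl member's reaction energy by -1.6 kcal/mol and the methoxycarbonyl member's by -1.2 kcal/mol; that takes the difference from +1.8 kcal/mol to +2.2 kcal/mol: a change of 0.4 kcal/mol.

From 57 reactions of this class 75 pairs were formed and counted: the median sizes are 1.6 kcal/mol for the shift of a reaction energy and 0.3 kcal/mol for the change of a difference; in eight pairs out of ten the change stays at 0.5 kcal/mol or less; ranking is possible in the gas phase for 55 pairs: in the conductor-like model of acetonitrile the ranking comes out the same in 53, opposite in none, too close to call in 2; this pair was itself counted.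

If a further pair from the class is to be judged, no correction is applied: the difference in the gas phase is taken over in the conductor-like model of acetonitrile, and eight times out of ten that misses by 0.5 kcal/mol or less; in 53 of the 55 ranked pairs the lower member stays the same; single reaction energies are shifted at least twice as much, 1.6 kcal/mol against 0.3 kcal/mol in the median; agreement between the two settings is counted; the accuracy of the continuum model is a separate matter.

The rule, applied to this pair, misses by 0.4 kcal/mol, within the 0.5 kcal/mol allowed; and the tert-butyl member keeps the lower reaction energy from the gas phase to the conductor-like model of acetonitrile.

How often such an estimate holds was counted on some computed cases of the class; for further cases it may hold less often.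

The gas-phase reaction energies are better taken from ωB97M-V/def2-TZVP, which on the same geometries gives +7.6 kcal/mol for the tert-butyl member and +9.7 kcal/mol for the methoxycarbonyl member.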